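`C[N-:9][N+:5]#[C:1]C1CCC1.C1C[C:3](=[O:7])C1`

The ring in which the bonds change has five atoms, C1, N5, N9, C3 and O7, in this reaction: `C[N-:9][N+:5]#[C:1]C1CCC1.C1C[C:3](=[O:7])C1>>C[N:9]1[N:5]=[C:1](C2CCC2)[O:7][C:3]12CCC2`. The step drawn here, read from left to right, is a 1,3-dipolar cycloaddition of a nitrile imine to a carbonyl group. Partner A is `C[N-:9][N+:5]#[C:1]C1CCC1`, which bears C1, N5 and N9, and partner B is `[O:7]=[C:3]1CCC1`, which bears C3 and O7. Two bonds form, C1-O7 and N9-C3. The drawing also shows O7-C3 dropping to a single bond and C1-N5 dropping to a double bond. Both partners hold a four-membered carbon ring. In partner A that ring hangs on C1, and a methyl group sits on N9; in partner B the ring contains C3, which carries O7 as its carbonyl oxygen.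

The structures leave several questions open. How far apart are the new bonding atoms at the transition state, and how far has each bond come? Which partner gives electrons? What does it cost to bend each partner into shape? How high is the barrier, and where does the step end?

Take the geometry. The optimised saddle point, with a single imaginary frequency of 335i cm-1, has lengths of 2.13 Å for C1-O7 and 2.12 Å for N9-C3 at the transition state. For comparison, the closed ring has C1-O7 measuring 1.37 Å at the product end of the path and N9-C3 measuring 1.46 Å.

To follow the bonding, the bond orders are of Wiberg's kind, in the IAO basis and the charges are IAO charges. The bond order of C1-O7 at the transition state, 0.21, is smaller than that of N9-C3, 0.34. C1-O7 has covered 21% of the way to its product bond order at the transition state, and N9-C3 has covered 34% of the way to its product bond order. On average the two forming bonds stand at 27% of their change in bond order, and the transition state is early. Inside the two partners, the optimised structure has a C1-N5 bond order of 2.17 at the transition state and an O7-C3 bond order of 1.57. Along the path the bonds change in one stage, with a synchronicity of 0.76 at the transition state.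

The remaining questions concern energies. Energies are given in electronic energy with zero-point energy at B3LYP-D3(BJ)/def2-SVP in the gas phase and a barrier is counted from the separated molecules, unless something else is named. On the direction of electron flow, the orbitals offer a first answer: the gap from the HOMO of partner B to the LUMO of partner A, 6.5 eV, is larger than the gap from the HOMO of partner A to the LUMO of partner B, 4.9 eV. The charges speak to the same question. Partner A has given up 0.19 e of charge at the transition state, and partner B has taken up 0.19 e of charge at the transition state. At the carbon of partner A that forms the bond to oxygen, the calculation has C1 with a charge of -0.02 e at the reactant end of the path and C1 with a charge of 0.17 e at the transition state.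

Bending the partners into their saddle-point shapes comes at a price: the electronic distortion energy of partner A at B3LYP-D3(BJ)/def2-SVP in the gas phase, 17.0 kcal/mol, is larger than that of partner B, 8.7 kcal/mol. Set against this cost is an electronic interaction energy of -26.6 kcal/mol between the two distorted partners at the transition state at B3LYP-D3(BJ)/def2-SVP in the gas phase.

How high, then, is the step? The calculation gives a barrier of 0.9 kcal/mol at B3LYP-D3(BJ)/def2-SVP in the gas phase, in electronic energy with zero-point energy, above the separated molecules. Beside it stands a barrier of 11.4 kcal/mol at B3LYP-D3(BJ)/def2-SVP in the gas phase, in electronic energy with zero-point energy, above the complex of the two partners. One caution: in a basis of this size each partner borrows the other's basis functions once the two are close, which lowers the complex and the transition state by a few kcal/mol against the separated molecules (basis-set superposition). Where does the step end? The closed ring comes with a reaction energy of -47.5 kcal/mol at B3LYP-D3(BJ)/def2-SVP in the gas phase, in electronic energy with zero-point energy, between the separate, relaxed molecules of the two sides.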